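`COC(=O)c1ccc([C:6]#[N+:8][N-:4][C:1](C)=[O:3])cc1`

Bonds to make or rework: C6-O3, C6-N8, N4-C1 and C1-O3, labelled in `COC(=O)c1ccc([C:6]#[N+:8][N-:4][C:1](C)=[O:3])cc1>>COC(=O)c1ccc(-[c:6]2[n:8][n:4][c:1](C)[o:3]2)cc1`. As drawn, from left to right, this step is a ring closure of an N-acyl nitrile imine to a 1,3,4-oxadiazole.

The reactant holds an open chain of five labelled atoms: C6, N8, N4, C1 and O3, in that order. C6 is the carbon end of the chain, triple-bonded to N8, and it carries the benzene ring. N8 bears the formal plus charge and N4 the formal minus charge, and a single bond joins the two nitrogens. N4 also carries an acetyl group: C1 holds the methyl group and is double-bonded to O3. The methyl ester group stands para to C6 on the benzene ring, and none of its bonds change between the two drawings.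

C6 and O3 are the two ends of the chain, with no bond between them in the reactant. C6-O3 forms and closes the ring. It is the one new bond, and no bond breaks outright. C1-O3 drops to a single bond, and N4-C1 rises to a double bond. C6-N8 goes from triple to double in a Kekulé drawing of the product. The product is a neutral five-membered ring of two carbons, two nitrogens and one oxygen, with the benzene ring on one ring carbon and the methyl group on the other.

Counted from the reactant at its lowest located minimum: electronic energies, gas phase, geometries from B3LYP-D3(BJ)/def2-SVP throughout. This step's barrier is 6.0 kcal/mol at B3LYP-D3(BJ)/def2-SVP and 4.4 kcal/mol at ωB97M-V/def2-TZVP: it moves by -1.6 kcal/mol. The class's own record, 49 steps computed alike: a median move of -1.4 kcal/mol, eight of ten from -2.2 kcal/mol to -1.3 kcal/mol: this step lies inside that span. For a next step of this class computed alike: add the class's median to the barrier at B3LYP-D3(BJ)/def2-SVP and allow for 0.8 kcal/mol: in eight of ten or more of these steps the sum lay that near the barrier at ωB97M-V/def2-TZVP. This step's own sum, 4.6 kcal/mol, misses its barrier at ωB97M-V/def2-TZVP by 0.2 kcal/mol: within the allowance; without the median added the miss is 1.6 kcal/mol; this step is itself among the 49 steps counted.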